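`N#CC[N:6]=[N+:4]=[N-:5].O=[N+]([O-])[CH:3]=[CH2:7]`

Two bonds have to be made here, N6-C3 and N5-C7, and you can read them straight off the reaction as drawn: `N#CC[N:6]=[N+:4]=[N-:5].O=[N+]([O-])[CH:3]=[CH2:7]>>N#CC[N:6]1[N:4]=[N:5][CH2:7][C@H:3]1[N+](=O)[O-]`. The step drawn here, read from left to right, is a 1,3-dipolar cycloaddition of an azide to an alkene.

What are the two molecules on the left? The azide is a chain of three nitrogens, N6, N4 and N5. N4 stands in the middle with a formal positive charge, and N5 stands at the open end with a formal negative charge. N6 is the nitrogen bonded to carbon: it bears a methylene group, and that methylene group bears a cyano group. The alkene has just two carbons, C3 and C7. C3 bears a nitro group and one hydrogen, while C7 is a plain methylene end with two hydrogens.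

Which atom goes to which? N6, the nitrogen with the cyanomethyl group, forms a new bond to C3, the carbon with the nitro group. N5, the open end of the azide, forms a new bond to C7, the methylene end of the alkene.

And what becomes of the bonds already there? N6-N4, drawn double in the azide, drops to a single bond. C3-C7, drawn double in the alkene, drops to a single bond. N4-N5 is drawn as a double bond on both sides of the arrow. You will find no bond in the drawing that breaks outright.

What stands on the right, then? One molecule with a ring of five atoms, running N6, N4, N5, C7, C3 and back to N6. Two of its ring bonds are new, N6-C3 and N5-C7, and the other three were already present in the two molecules on the left. The cyanomethyl group stays on N6 and the nitro group stays on C3, which is drawn as a stereocentre. C7 is now a methylene group in the ring. The formal charges on N4 and N5 are gone, and those of the nitro group remain.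

Where does the path run? It runs from the complex of the two molecules through a saddle point, where the reacting atoms form a ring of five atoms, and on to the product.

Energies are electronic, at B3LYP-D3(BJ)/def2-SVP in the gas phase, counted from the complex of the two partners; how far a bond has come means the share made of its change in Wiberg bond order between the path's two ends. 19.4 kcal/mol up to the saddle point, -22.6 kcal/mol from end to end of the path. The saddle point in numbers: N6-C3 2.13 Å (bond order 0.33) and N5-C7 2.03 Å (bond order 0.43). On the mean the two forming bonds have come 37% of their way at the saddle point; the 434 steps of its class computed alike show a median of 35%, eight of ten between 26% and 39%: this step lies inside that span. Of these steps the half with a reaction energy of -21.0 kcal/mol or under has its saddle points at a median of 34%, the other half at 37%: in this class the bonds have come less far at the saddle points of the more downhill steps; this step is of the more downhill half. Its class beside two others computed alike, in the order of their median reaction energies; each gives that median and the median of how far the bonds have come at the saddle points: 145 steps of the kind a 1,3-dipolar cycloaddition of an azide to an alkyne: -66.6 kcal/mol, 22%; this step's own class, 434 steps: -21.0 kcal/mol, 35%; 58 steps of the kind a 1,5-electrocyclisation of a vinyldiazo compound to a 3H-pyrazole: -2.4 kcal/mol, 41%. On a next step of this step's class allow for 9 points to either side of the class's median: eight of ten or more of its steps lie within that; less far the more downhill that next step is. At the more reliable ωB97M-V/def2-TZVP the median reaction energy for the 1,5-electrocyclisation of a vinyldiazo compound to a 3H-pyrazole would be about -9 kcal/mol in place of -2.4 kcal/mol.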